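As for the bonds to be made and broken in `Fc1cccc([C@:8]23O[C@H:9]([CH:3]=[CH:2]2)[C:1](C(F)(F)F)=[C:7]3C(F)(F)F)c1>>Fc1cccc(-[c:8]2o[cH:9][cH:3][cH:2]2)c1.FC(F)(F)[C:1]#[C:7]C(F)(F)F`, C8-C7 and C9-C1 break, and every other change is one of bond order between atoms already joined. Read from the labels, the reactant is a bicycle with two bridgehead carbons, C8 and C9. C8 bears the fluorophenyl group and C9 bears a hydrogen. Three bridges join them: a single oxygen atom; the two-carbon unit of C2 and C3, joined by a double bond; and the two-carbon unit of C7 and C1, also joined by a double bond, with a trifluoromethyl group on each carbon. C2 is attached to C8 and C3 to C9, while on the other side C7 is attached to C8 and C1 to C9.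

With C8-C7 and C9-C1 broken, the unit of C7 and C1 leaves as a molecule of its own. What stays behind is a five-membered ring of C8, C2, C3, C9 and the oxygen. In that ring C8-C2 rises to a double bond, C3-C9 rises to a double bond, and C2-C3 drops to a single bond. The result is the furan `Fc1cccc(-[c:8]2[cH:2][cH:3][cH:9]o2)c1`, with the fluorophenyl group on C8, next to the oxygen. In the departing unit C1-C7 becomes a triple bond. That unit is the alkyne `FC(F)(F)[C:1]#[C:7]C(F)(F)F`, with a trifluoromethyl group at each end. Every one of these changes lies on the closed circuit of carbons C8, C2, C3, C9, C1 and C7 in the reactant as drawn, while the oxygen keeps both of its bonds to carbon. How high is the barrier to this fragmentation?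

Energies are electronic, at B3LYP-D3(BJ)/def2-SVP; the barrier is counted from the minimum at the reactant end of the path; each number in a solvent rests on single points at the gas-phase geometries and is set against the gas phase; 0.5 kcal/mol or less counts as about the same. The calculation gives the fragmentation a barrier of 28.1 kcal/mol in the gas phase. Acetonitrile raises the barrier by 0.1 kcal/mol in the conductor-like model and raises it by 0.4 kcal/mol in SMD: both count as about the same as in the gas phase. Toluene raises the barrier by 0.1 kcal/mol in the conductor-like model and raises it by 0.3 kcal/mol in SMD: both count as about the same as in the gas phase. In the conductor-like model the barrier comes out about the same in acetonitrile and in toluene: 0.0 kcal/mol apart. By charge is meant the IAO charge. The labelled atoms are the six carbons C1, C2, C3, C7, C8 and C9 as drawn: C8-C7 and C9-C1 break, C8-C2 and C3-C9 rise to double bonds, C1-C7 becomes a triple bond, and C2-C3 drops to a single bond. At the transition state the labelled atoms bear 0.12 e more charge, signs aside, than at the reactant end of the path. In every 100 steps computed alike whose labelled atoms bear over 0.10 e more charge, signs aside, at the transition state, acetonitrile in the conductor-like model lowers the barrier in 62, raises it in 17 and leaves it about the same in 21: this step belongs to the 21 with about the same barrier; in SMD acetonitrile leaves this step's barrier about the same. On the same geometries the more reliable ωB97M-V/def2-TZVP gives this step a gas-phase barrier of 35.1 kcal/mol.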